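A: Two molecules stand on the first side, and nothing has changed in them so far. One is `C=C=NC`, with labels `C[N:8]=[C:2]=[CH2:3]`: a methylene carbon C3 double-bonded to C2, and C2 double-bonded to N8, which carries a methyl group. The other is `O=C(O)O`, carbonic acid, with labels `O=[C:4](O)[OH:5]`: C4 bears one double-bonded oxygen and two hydroxyl groups, and the oxygen of one hydroxyl group is O5.

B: You put labels on both molecules. What is a label worth once there are two steps?

A: That has to be said plainly. An atom keeps its label through the whole chain. Among like atoms of a molecule, which one carries a label on is our convention, no finding. From the first structure to the last, by the labels: C2-O5 and C3-C4 are there at the end and were not at the start; C4-O5 was there at the start and is not at the end; N8-C4 forms and breaks again on the way.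

B: Then the open questions. Which step brings which change? What molecule lies between the two steps? How high is each saddle point, and how far has each bond come there?

A: Take the first step by itself. In step 1 N8-C4 and C2-O5 form and C4-O5 breaks.

B: What molecule does that give?

A: One molecule, `C=C(O)N(C)C(=O)O`, with labels `C[N:8]([C:2]([OH:5])=[CH2:3])[C:4](=O)O`. Read it atom by atom. N8 has three single bonds: to its methyl group, to C2 and to C4. C4 keeps its double-bonded oxygen and one hydroxyl group, which makes a carboxyl group on nitrogen. O5 sits on C2, and C2 is double-bonded to C3.

B: And the double bond from nitrogen to the central carbon?

A: N8-C2 drops to a single bond. As drawn, the molecule is an open chain without any ring.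

B: Is O5 drawn with its hydrogen on both sides of this step?

A: Yes, it is a hydroxyl oxygen in the acid and a hydroxyl oxygen on C2 in the product.

B: Which atoms take part at the saddle point?

A: N8, C2, O5 and C4, and at the saddle point they form a ring of four atoms.

B: Before any energy, say what kind of energy it is and whose.

A: Gladly. All energies here are electronic energies, without zero-point or thermal corrections, at B3LYP-D3/TZVP in the gas phase; a barrier counts from the side before its step, each molecule optimised on its own. A trained classifier tied each saddle point to its reaction in the RGD1 data set, which reports no path followed from any of them at a DFT level; the energies, at B3LYP-D3/TZVP, are the set's own; bond orders and charges are ours, at B3LYP-D3(BJ)/def2-SVP on its geometries. The data set lists step 2 in the opposite direction: there the side told here as the reactant is listed as the product, and the barrier told here is counted from the data set's own energies of the saddle point and of that side.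

B: How high is the climb from the two molecules?

A: The calculation finds a barrier of 37.2 kcal/mol for step 1. Beside it stands a reaction energy of -31.3 kcal/mol for step 1. For the way back the computed value is a reverse barrier of 68.5 kcal/mol for step 1.

B: Now the picture at that saddle point. How far has each changing bond come?

A: A definition is needed: by bond order is meant the Wiberg bond order in the IAO basis, by charge the IAO charge, at B3LYP-D3(BJ)/def2-SVP on the data set's geometries. The optimised structure has 1.60 Å for N8-C4 and 1.93 Å for C2-O5 and 1.64 Å for C4-O5 at the saddle point of step 1. In bond orders it shows N8-C4 with a bond order of 0.68, C2-O5 with a bond order of 0.36 and C4-O5 with a bond order of 0.59. The fourth side of the ring is N8-C2 with a bond order of 1.57.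

B: On to the second step. What changes in `C=C(O)N(C)C(=O)O`?

A: In step 2 C3-C4 forms and C4-N8 breaks. In the reactant the carboxyl carbon C4 is bonded to N8; in the product it is bonded to C3.

B: Show me the product.

A: `C/N=C(\O)CC(=O)O`, with labels `C/[N:8]=[C:2](\[OH:5])[CH2:3][C:4](=O)O`. C3 is a methylene group between C2 and C4. N8 is double-bonded to C2 and carries its methyl group and nothing else. O5 sits on C2 as a hydroxyl group. The carboxyl group is bonded to carbon.

B: The double bond has changed places in the drawing, then?

A: Yes. C3-C2 drops to a single bond, and C2-N8 rises to a double bond. The molecule is again an open chain as drawn.

B: Which atoms form the ring this time?

A: C4, N8, C2 and C3: a ring of four atoms at the saddle point.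

B: What does that picture look like in lengths and bond orders?

A: The geometry has 1.52 Å for C4-N8 and 1.99 Å for C3-C4 at the saddle point of step 2. The two bonds to the carboxyl carbon appear as C4-N8 with a bond order of 0.79 and C3-C4 with a bond order of 0.47. The other two sides of the ring are C3-C2 with a bond order of 1.16 and C2-N8 with a bond order of 1.48.

B: And the climb out of the carboxyl compound?

A: It comes out as a barrier of 43.8 kcal/mol for step 2. With it comes a reaction energy of -8.4 kcal/mol for step 2. The way back has a reverse barrier of 52.2 kcal/mol for step 2.

B: The last side is reached. What do the energies say as a whole?

A: A word of care comes before that. We have joined these steps, which the data set holds as separate entries: one entry's product is the next entry's reactant, and its energies in the two entries agree within 0.05 kcal/mol. The numbers do not say that a molecule would take this road.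

B: Put the middle molecule on the common scale.

A: The common scale has the product of step 1 lying 31.3 kcal/mol below the starting molecules.

B: Now the two barriers side by side.

A: Judged by electronic energy, step 2 is the slowest step of this chain: its barrier, 43.8 kcal/mol, is the largest, and it is also the largest rise to any later saddle point. The slowest step of this chain is not its highest point: step 2 has the largest barrier, and the highest point is the saddle point of step 1.

B: The top of the chain.

A: No point of this chain lies higher than the saddle point of step 1, 37.2 kcal/mol above the starting molecules.

B: And the bottom line for the final molecule.

A: This chain ends 39.7 kcal/mol below the starting molecules.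

B: Place the second saddle point on that scale too.

A: Step 2's barrier, 43.8 kcal/mol, is counted from the product of step 1, which lies 31.3 kcal/mol below the starting molecules: so the saddle point of step 2 lies 12.5 kcal/mol above the starting molecules.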